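Bonds to make and break in `c1ccc([C@:3]23[CH:1]=[CH:11][C@H:6]([CH:8]=[CH:2]2)[CH2:9][CH2:10]3)nc1>>c1ccc(-[c:3]2[cH:1][cH:11][cH:6][cH:8][cH:2]2)nc1.[CH2:9]=[CH2:10]`: C3-C10 and C6-C9 break, and no two atoms that start apart end up bonded. As drawn, from left to right, this step is a retro-Diels-Alder loss of an alkene from a bicyclooctadiene to an arene.

The reactant is a bicyclic diene. Three two-carbon bridges join C3 and C6: C1-C11, C8-C2 and C9-C10. Any two of these bridges, with C3 and C6, make a six-membered ring. C1-C11 and C8-C2 are double bonds, and C9-C10 is a single bond. C3 carries no hydrogen; its fourth bond goes to a pyridine ring, at the carbon next to the ring nitrogen. C6 carries one hydrogen. C9 and C10 are methylene carbons with two hydrogens each.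

The product side has two separate molecules. One is ethene, made of C9 and C10, and here C9-C10 rises to a double bond. The other is phenylpyridine: C3, C1, C11, C6, C8 and C2 now form a benzene ring, with the pyridine ring on C3. C3-C1, C3-C2, C11-C6 and C6-C8 gain double-bond character. C1-C11 and C8-C2 lose their double-bond status and become ring bonds of the benzene ring.

One set of geometries, optimised at B3LYP-D3(BJ)/def2-SVP, serves both levels; electronic energies in the gas phase are used throughout; a reaction energy is the difference between the separate, relaxed molecules of the two sides. At B3LYP-D3(BJ)/def2-SVP this step's reaction energy is -7.1 kcal/mol; at ωB97M-V/def2-TZVP it is -1.2 kcal/mol: a shift of +5.9 kcal/mol. In this class, with 149 steps counted, shifts run from +2.4 kcal/mol to +5.3 kcal/mol in eight cases of ten, with a median of +3.6 kcal/mol; among those counted, this step lies over that span. For a further step in this class, add 3.6 kcal/mol to the value at B3LYP-D3(BJ)/def2-SVP, and the result estimates its reaction energy at ωB97M-V/def2-TZVP, with a margin of 1.7 kcal/mol, that span's farthest reach from its median; that margin is on the change of level alone. On this step: -7.1 kcal/mol plus 3.6 kcal/mol gives -3.5 kcal/mol; the value computed at ωB97M-V/def2-TZVP is -1.2 kcal/mol; the difference, 2.3 kcal/mol, is outside the margin.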